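Start with the cyano groups in `N#C[C:1]1=[CH:4]C[CH:6]=[CH:2]1.N#C[C:9]#[C:7]C#N>>N#C[C:1]1=[CH:2][C@@H:6]2C[C@H:4]1[C:9](C#N)=[C:7]2C#N`: one on C1, one each on C7 and C9. As drawn, from left to right, this step is a Diels-Alder reaction with an alkyne as the dienophile.

Note to self on the diene, `N#C[C:1]1=[CH:4]C[CH:6]=[CH:2]1`: it is a five-membered carbon ring with two double bonds, C4-C1 and C2-C6, linked through the single bond C1-C2. The diene ends are C4 and C6, each carrying one hydrogen. The fifth ring atom is an unlabelled methylene carbon, bonded to both C4 and C6. The cyano group on C1 therefore sits on an inner diene carbon, directly next to the end C4. The other end, C6, has C2 as its neighbour, and C2 carries one hydrogen. The diene is unsymmetrical as drawn, and the labels matter.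

The alkyne, `N#C[C:9]#[C:7]C#N`, is a carbon-carbon triple bond, C9-C7, and each of its two carbons bears one cyano group and nothing else.

Two bonds form: C4-C9 and C6-C7. C4-C1 drops to a single bond, and C2-C6 drops to a single bond. C1-C2 rises to a double bond. C9-C7 goes from triple to double. At the saddle point the reacting atoms form a ring of six.

The product, `N#C[C:1]1=[CH:2][C@@H:6]2C[C@H:4]1[C:9](C#N)=[C:7]2C#N`, is bicyclic. Its new six-membered carbon ring is spanned by the old methylene carbon, which now bridges C4 and C6. Those two bridgehead carbons each keep one hydrogen and carry no double bond. The ring has two double bonds: one with a single cyano group on C1, the other with cyano groups on both C7 and C9.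

Counted from the separated molecules: electronic energies, gas phase, geometries from B3LYP-D3(BJ)/def2-SVP throughout. This step's barrier is 10.0 kcal/mol at B3LYP-D3(BJ)/def2-SVP and 14.1 kcal/mol at ωB97M-V/def2-TZVP: it moves by +4.1 kcal/mol. That move has a median of +5.5 kcal/mol in its class (78 steps computed alike) and runs from +3.9 kcal/mol to +7.8 kcal/mol in eight of ten: this step lies inside that span. A next step of this class computed alike: its barrier at B3LYP-D3(BJ)/def2-SVP plus the class's median, give or take 2.3 kcal/mol, is what to expect at ωB97M-V/def2-TZVP: it held in eight of ten or more of these steps. Tried on this step: 15.5 kcal/mol expected, 14.1 kcal/mol found at ωB97M-V/def2-TZVP: off by 1.4 kcal/mol, inside the allowance.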